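Look first at what sits on the atoms that react: `COC(=O)[c:9]1o[cH:5][cH:2][cH:1]1.Fc1cccc([CH:8]=[O:4])c1>>COC(=O)[C@@:9]12O[C@@H:5]([CH:2]=[CH:1]1)[O:4][C@@H:8]2c1cccc(F)c1`. On the left you have a furan ring. C9 is bonded to the ring oxygen and bears the ester group. C5 is the other carbon bonded to that oxygen, and it bears only hydrogen. C1 is the ring neighbour of C9, and C2 is the ring neighbour of C5. In the second molecule, C8 is the aldehyde carbon, bearing an aryl ring with a fluorine on it, and O4 is its oxygen.

What must change? C9-C8 forms and C5-O4 forms. C1-C2 rises to a double bond, while C9-C1, C2-C5 and C8-O4 each drop to a single bond. The step drawn here, read from left to right, is a hetero-Diels-Alder reaction of a diene with a heterodienophile. The reacting atoms form a ring of six atoms at the transition state, and this path is the exo one.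

What should such a step cost? The forecaster reasoned that the furan ring would have to give up its aromatic stabilization. It argued that a carbonyl pi bond would be a strong one to sacrifice. The forecaster expected the two new sigma bonds to fall short of repaying these losses. The conjugation of the ester with the ring would be lost, and the conjugation of the aldehyde with its arene would go too. The forecaster concluded that the step would be slow and would end uphill in electronic energy.

Now fix the convention: unless the sentence names something else, read every energy as electronic energy at ωB97M-V/def2-TZVP on geometries from B3LYP-D3(BJ)/def2-SVP in the gas phase and every barrier as measured from the separated molecules. How high is the climb? The saddle point stands at a barrier of 23.8 kcal/mol at ωB97M-V/def2-TZVP//B3LYP-D3(BJ)/def2-SVP in the gas phase, in electronic energy, above the separated molecules. On that height, the blind forecast of 32.0 kcal/mol for the barrier in electronic energy above the separated molecules at ωB97M-V/def2-TZVP//B3LYP-D3(BJ)/def2-SVP in the gas phase lies 8.2 kcal/mol over the calculated value.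

But which barrier do you mean? Walk through the kinds of energy. With zero-point energy you have a barrier of 25.0 kcal/mol at ωB97M-V/def2-TZVP//B3LYP-D3(BJ)/def2-SVP in the gas phase, in electronic energy with zero-point energy, above the separated molecules. Enthalpy gives a barrier of 24.4 kcal/mol at ωB97M-V/def2-TZVP//B3LYP-D3(BJ)/def2-SVP in the gas phase, in enthalpy, above the separated molecules. Free energy brings a barrier of 39.3 kcal/mol at ωB97M-V/def2-TZVP//B3LYP-D3(BJ)/def2-SVP in the gas phase, in free energy (harmonic, 1 atm), above the separated molecules. Treating the low modes gives a barrier of 40.0 kcal/mol at ωB97M-V/def2-TZVP//B3LYP-D3(BJ)/def2-SVP in the gas phase, in free energy (low modes after Grimme, 1 atm), above the separated molecules.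

A standard state is the reference condition, a fixed pressure or a fixed concentration, at which each molecule's free energy is counted. Change that reference and you find a barrier of 37.4 kcal/mol at ωB97M-V/def2-TZVP//B3LYP-D3(BJ)/def2-SVP in the gas phase, in free energy (harmonic, 1 M), above the separated molecules. The same change with the low modes treated gives a barrier of 38.1 kcal/mol at ωB97M-V/def2-TZVP//B3LYP-D3(BJ)/def2-SVP in the gas phase, in free energy (low modes after Grimme, 1 M), above the separated molecules.

Now keep the geometries and change the level. With the saddle point and the minima on both sides kept as optimised at B3LYP-D3(BJ)/def2-SVP, the barrier in electronic energy above the separated molecules in the gas phase comes to 23.6 kcal/mol at B3LYP-D3(BJ)/def2-SVP, 28.3 kcal/mol at B3LYP-D3(BJ)/def2-TZVP, 19.4 kcal/mol at PBE0-D3(BJ)/def2-SVP, 28.1 kcal/mol at ωB97X-D/def2-TZVP and 23.8 kcal/mol at ωB97M-V/def2-TZVP. Take the shifts in turn: set against B3LYP-D3(BJ)/def2-SVP, B3LYP-D3(BJ)/def2-TZVP//B3LYP-D3(BJ)/def2-SVP raises the barrier, counted from the separated molecules, by 4.7 kcal/mol; both barriers are in electronic energy in the gas phase. Then, set against B3LYP-D3(BJ)/def2-SVP, PBE0-D3(BJ)/def2-SVP//B3LYP-D3(BJ)/def2-SVP lowers the barrier, counted from the separated molecules, by 4.2 kcal/mol; both barriers are in electronic energy in the gas phase. Finally, set against B3LYP-D3(BJ)/def2-SVP, ωB97X-D/def2-TZVP//B3LYP-D3(BJ)/def2-SVP raises the barrier, counted from the separated molecules, by 4.5 kcal/mol; both barriers are in electronic energy in the gas phase.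

Where does the step lead? The path ends at a reaction energy of 21.6 kcal/mol at B3LYP-D3(BJ)/def2-SVP in the gas phase, in electronic energy, between the minima at the two ends of the path. The calculation also has a reaction energy of 12.5 kcal/mol at ωB97M-V/def2-TZVP//B3LYP-D3(BJ)/def2-SVP in the gas phase, in electronic energy, between the minima at the two ends of the path. The step comes to a reaction energy of 5.1 kcal/mol at ωB97M-V/def2-TZVP//B3LYP-D3(BJ)/def2-SVP in the gas phase, in electronic energy, between the separate, relaxed molecules of the two sides. The blind forecast of 3.0 kcal/mol for the reaction energy in electronic energy between the separate, relaxed molecules of the two sides at ωB97M-V/def2-TZVP//B3LYP-D3(BJ)/def2-SVP in the gas phase lies 2.1 kcal/mol under the calculated value.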